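How high is the barrier for this step? I turn to the drawing, a ruthenium hydride beside a keto lactone.

`CC(=O)O[C@@H]1OC(=O)[C@](Cc2ccccc2)([C:6](C)=[O:2])[C@@H]1C.[RuH:4]<-1<-2<-3<-4<-56(<-[cH]7[cH]1[cH]2[cH]3[cH]4[cH]75)<-[NH2:3]CC[N]6S(=O)(=O)C>>CC(=O)O[C@@H]1OC(=O)[C@](Cc2ccccc2)([C@H:6](C)[OH:2])[C@@H]1C.[Ru:4]<-1<-2<-3<-4<-56([NH:3]CC[N]6S(C)(=O)=O)<-[cH]6[cH]5[cH]1[cH]4[cH]3[cH]62`

What happens here is a transfer of two hydrogens, one from ruthenium and one from nitrogen, to a carbonyl group. At the start Ru4 holds benzene and a mesylated ethylenediamine. The neural network potential OrbMol v2 produced the energies and geometries. I see Ru4 bonded to H4 and to N3, and I see H3 on N3. The ketone carbon C6 carries O2 and a methyl group. It sits on a quaternary ring carbon of the lactone, and that carbon also bears a benzyl group. In the drawing C6-H4 and O2-H3 form, and Ru4-H4 and N3-H3 break. At the start and at the end the two molecules form a single complex.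

The forecaster saw the drawing, the kind of step, the method and a note on the starting form, but no number. The forecaster judged the benzene cap a neutral ligand that gave the metal no special push, and it reasoned that the mesyl group left the hydride on Ru4 only fairly rich while stabilising the amido product. It expected N3-H3, made more acidic through the metal, to hydrogen bond well to O2. It reasoned that the lactone carbonyl made C6 more electrophilic, yet it judged that congestion around the quaternary neighbour roughly cancelled that gain. It expected a concerted but asynchronous transfer, with the hydride moving first and the proton lagging until O2 had built up charge. It therefore placed the saddle early, with H4 still near the metal. It judged the barrier modest from a hydrogen-bonded start, and it expected a mildly downhill step, with a carbon-hydrogen and an oxygen-hydrogen bond gained and the activated ketone lost.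

OrbMol v2 imitates ωB97M-V/def2-TZVPD, and a small network trained at that level on like steps corrected its electronic energies. Electronic energies contain no zero-point energy, while a hydrogen moves in this step. The scale is gas-phase electronic energy, from the starting form. I find a climb of 17.1 kcal/mol to the saddle point. The start is one located arrangement of the partners, in one conformer, which need not be the lowest. The guess of 10.0 kcal/mol for the barrier ended up 7.1 kcal/mol too low. The step ends 2.1 kcal/mol above its start. For the end minus the start the guess came to -4.0 kcal/mol, 6.1 kcal/mol too low. That leaves a barrier of 15.0 kcal/mol for the way back.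

Now I take the geometry. At the saddle point the hydride lies nearer to carbon than to the metal but still bridges both, and the proton is on the move. At the saddle point C6-H4 comes to 1.20 Å. For C6-H4 in the transition state the guess was 1.55 Å, 0.35 Å too long. Ru4-H4 is 2.01 Å in the transition structure. For Ru4-H4 in the transition structure the guess came to 1.73 Å, 0.28 Å too short. N3-H3 is 1.16 Å at the saddle, and at the saddle point O2-H3 reads 1.36 Å. O2-C6 is 1.33 Å at the transition state. At the saddle point Ru4-N3 reads 2.10 Å. The angle Ru4-H4-C6 is 151° at the transition state, and the angle N3-H3-O2 is 164° in the transition state. No bond lengths are given for the start and the end, as too few were checked. The path runs through to the alcohol, and it is less sure that no ion pair, with the hydride alone moved, lies on the way behind a saddle point of its own.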